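Take the step as drawn, `C=[C:4](C)[C@@H:9](O)[C:6](N)=[O:3]>>C=[C:4](C)[O:3]/[C:6](N)=[CH:9]/O`, and look at which groups sit on the reacting atoms. C4 carries a methyl group and a methylene end, joined to it by a double bond. C9 carries a hydroxyl group and a hydrogen, and it stands between C4 and C6. C6 carries an amino group and O3, the carbonyl oxygen.

What changes? Compare the two sides. C9-C4 breaks and C4-O3 forms, so C4, with its methyl group and methylene end, moves from carbon to oxygen. C9-C6 rises to a double bond, and C6-O3 drops to a single bond. At the saddle point the reacting atoms form a ring of four atoms: C4, C9, C6 and O3.

Where was that saddle point found? At B3LYP-D3(BJ)/def2-SVP: the saddle point and the minima on both sides were optimised there, and each other level you meet today is a single point on those geometries. That leaves two questions for you. How high is the barrier? And how far does the number differ from level to level?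

Now the convention: barriers are counted from the minimum at the reactant end of the path; unless something else is named they are given in electronic energy, in the gas phase, at B3LYP-D3(BJ)/def2-SVP. The optimised saddle point has a barrier in electronic energy above the minimum at the reactant end of the path at B3LYP-D3(BJ)/def2-SVP in the gas phase that comes to 85.3 kcal/mol. What of the other levels? The same basis set, with the dispersion term removed, brings a barrier in electronic energy above the minimum at the reactant end of the path at B3LYP/def2-SVP//B3LYP-D3(BJ)/def2-SVP in the gas phase that comes to 84.7 kcal/mol. The next level brings a barrier in electronic energy above the minimum at the reactant end of the path at M06-2X/def2-TZVP//B3LYP-D3(BJ)/def2-SVP in the gas phase that comes to 88.4 kcal/mol. Then comes a barrier in electronic energy above the minimum at the reactant end of the path at ωB97M-V/def2-TZVP//B3LYP-D3(BJ)/def2-SVP in the gas phase that comes to 87.2 kcal/mol.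

And the two ends of the path? You take the levels in the same sequence. The optimised minima have a 35.2 kcal/mol reaction energy in electronic energy between the minima at the two ends of the path at B3LYP-D3(BJ)/def2-SVP in the gas phase. Next stands a 34.2 kcal/mol reaction energy in electronic energy between the minima at the two ends of the path at B3LYP/def2-SVP//B3LYP-D3(BJ)/def2-SVP in the gas phase. Then you meet a 33.4 kcal/mol reaction energy in electronic energy between the minima at the two ends of the path at M06-2X/def2-TZVP//B3LYP-D3(BJ)/def2-SVP in the gas phase. The remaining level brings a 35.7 kcal/mol reaction energy in electronic energy between the minima at the two ends of the path at ωB97M-V/def2-TZVP//B3LYP-D3(BJ)/def2-SVP in the gas phase.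

Now set the barriers against the geometry's own level. Start with the dispersion term: at B3LYP-D3(BJ)/def2-SVP, in electronic energy, the D3(BJ) dispersion term moves the barrier, counted from the minimum at the reactant end of the path, by 0.5 kcal/mol, which counts as about the same. Next, going from B3LYP-D3(BJ)/def2-SVP to M06-2X/def2-TZVP//B3LYP-D3(BJ)/def2-SVP, in electronic energy in the gas phase, raises the barrier, counted from the minimum at the reactant end of the path, by 3.1 kcal/mol. And for the remaining level, going from B3LYP-D3(BJ)/def2-SVP to ωB97M-V/def2-TZVP//B3LYP-D3(BJ)/def2-SVP, in electronic energy in the gas phase, raises the barrier, counted from the minimum at the reactant end of the path, by 1.9 kcal/mol.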